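I start with the drawing: `COc1ccc([C:7]2=[C:9](C)[CH2:4]S[CH2:5]2)cc1>>COc1ccc(-[c:7]2[c:9](C)[cH:4]s[cH:5]2)cc1.[H][H]`. C4 and C5 are the carbons that lose hydrogen. Each is bonded to the ring sulfur. H4 leaves C4 and H5 leaves C5. C4 is bonded to C9, which carries the methyl group. C5 is bonded to C7, which carries the methoxyphenyl group. C7 and C9 share the ring double bond. The ring has five members on both sides of the arrow.

I note the bonds. H4-H5 forms. H4-C4 and C5-H5 break. C4-C9 rises to a double bond, C7-C5 rises to a double bond, and C9-C7 drops to a single bond.

The step drawn here, read from left to right, is a loss of dihydrogen from a five-membered ring (a 1,4-elimination across the ring).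

Now the height of the climb. The forecaster pictured one saddle point with both carbon-hydrogen bonds part broken. It reasoned that eliminations of this kind in dihydroarenes would set the scale. It judged that the five-membered ring gave no reason to go below that scale.

Next, the energy of the products. The forecaster reasoned that losing two carbon-hydrogen bonds to make one hydrogen-hydrogen bond would be costly. It argued that the new aromatic ring would fall short of repaying that cost. The products should then lie above the reactant in electronic energy.

Time for numbers. The setting, unless another is named: electronic energy, ωB97M-V/def2-TZVP//B3LYP-D3(BJ)/def2-SVP, the gas phase, with a barrier measured from the reactant at its lowest located minimum.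

I go to the saddle point. The calculation finds a barrier that comes to 63.1 kcal/mol in electronic energy above the reactant at its lowest located minimum at ωB97M-V/def2-TZVP//B3LYP-D3(BJ)/def2-SVP in the gas phase. The blind forecast of 50.0 kcal/mol for the barrier in electronic energy above the reactant at its lowest located minimum at ωB97M-V/def2-TZVP//B3LYP-D3(BJ)/def2-SVP in the gas phase turned out 13.1 kcal/mol too low.

I keep the geometries and change the method. With the saddle point and the minima on both sides kept as optimised at B3LYP-D3(BJ)/def2-SVP, the barrier in electronic energy above the reactant at its lowest located minimum in the gas phase comes to 59.6 kcal/mol at B3LYP-D3(BJ)/def2-SVP, 66.1 kcal/mol at B3LYP/6-31G(d), 65.5 kcal/mol at M06-2X/6-311+G(d,p), 59.5 kcal/mol at PBE0-D3(BJ)/def2-SVP and 63.1 kcal/mol at ωB97M-V/def2-TZVP.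

Each method now goes against the one that made the geometries. From B3LYP-D3(BJ)/def2-SVP to B3LYP/6-31G(d)//B3LYP-D3(BJ)/def2-SVP the barrier, counted from the reactant at its lowest located minimum, rises by 6.5 kcal/mol; both barriers are in electronic energy in the gas phase. I take the next method. From B3LYP-D3(BJ)/def2-SVP to M06-2X/6-311+G(d,p)//B3LYP-D3(BJ)/def2-SVP the barrier, counted from the reactant at its lowest located minimum, rises by 5.9 kcal/mol; both barriers are in electronic energy in the gas phase. I take the third. From B3LYP-D3(BJ)/def2-SVP to PBE0-D3(BJ)/def2-SVP//B3LYP-D3(BJ)/def2-SVP the barrier, counted from the reactant at its lowest located minimum, moves by 0.1 kcal/mol: the two values count as about the same; both barriers are in electronic energy in the gas phase.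

The medium comes last. Going from the gas phase to a conductor-like polarizable continuum model of acetonitrile at B3LYP-D3(BJ)/def2-SVP, in electronic energy, moves the barrier, counted from the reactant at its lowest located minimum, by 0.3 kcal/mol: the two values count as about the same. I take the next case. Going from the gas phase to the SMD (solvation model based on density) continuum model of acetonitrile at B3LYP-D3(BJ)/def2-SVP, in electronic energy, moves the barrier, counted from the reactant at its lowest located minimum, by 0.6 kcal/mol: the two values count as about the same. I go on to the third case. Going from the gas phase to a conductor-like polarizable continuum model of toluene at B3LYP-D3(BJ)/def2-SVP, in electronic energy, moves the barrier, counted from the reactant at its lowest located minimum, by 0.2 kcal/mol: the two values count as about the same. One case remains. Going from the gas phase to the SMD (solvation model based on density) continuum model of toluene at B3LYP-D3(BJ)/def2-SVP, in electronic energy, moves the barrier, counted from the reactant at its lowest located minimum, by 0.7 kcal/mol: the two values count as about the same.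

Now I go to the end of the step. I find a reaction energy that comes to 15.0 kcal/mol in electronic energy between the minima at the two ends of the path at B3LYP-D3(BJ)/def2-SVP in the gas phase. I also find a reaction energy that comes to 15.4 kcal/mol in electronic energy between the minima at the two ends of the path at ωB97M-V/def2-TZVP//B3LYP-D3(BJ)/def2-SVP in the gas phase. The calculation shows a reaction energy that comes to 16.7 kcal/mol in electronic energy between the separate, relaxed molecules of the two sides at ωB97M-V/def2-TZVP//B3LYP-D3(BJ)/def2-SVP in the gas phase. The blind forecast of 10.0 kcal/mol for the reaction energy in electronic energy between the separate, relaxed molecules of the two sides at ωB97M-V/def2-TZVP//B3LYP-D3(BJ)/def2-SVP in the gas phase turned out 6.7 kcal/mol too low.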